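Which bonds have to be made and which broken in `FC(F)(F)[C:7]#[N+:6][S-:9].CS(=O)(=O)[C:3]#[N:8]>>CS(=O)(=O)[c:3]1[s:9][n:6][c:7](C(F)(F)F)[n:8]1`? Two bonds form, C7-N8 and S9-C3, and none breaks.

The step drawn here, read from left to right, is a 1,3-dipolar cycloaddition of a nitrile sulfide to a nitrile.

What do you have on the left? The nitrile sulfide, `FC(F)(F)[C:7]#[N+:6][S-:9]`, is a chain of C7, N6 and S9. C7 carries the trifluoromethyl group and a triple bond to N6, N6 bears the formal positive charge, and S9, at the end of the chain, bears the formal negative charge. The nitrile, `CS(=O)(=O)[C:3]#[N:8]`, has C3 triple-bonded to N8, with C3 attached to the sulfur of a methylsulfonyl group; N8 carries no substituent.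

And what do you have on the right? One molecule, `CS(=O)(=O)[c:3]1[n:8][c:7](C(F)(F)F)[n:6][s:9]1`, with no formal charges, built on a five-membered ring of S9, C3, N8, C7 and N6. C7-N8 is a new bond between the carbon of the nitrile sulfide and the nitrogen of the nitrile. S9-C3 is a new bond between the negatively charged end of the chain and the cyano carbon. C7-N6 and N8-C3, each drawn triple on the left, are ring bonds on the right.

Reaction energies are differences between the separate, relaxed molecules of the two sides; all energies are electronic energies in the gas phase; one set of geometries, optimised at B3LYP-D3(BJ)/def2-SVP, serves both levels. This step's reaction energy is -60.5 kcal/mol at B3LYP/def2-SVP and -67.6 kcal/mol at B3LYP-D3(BJ)/def2-SVP: the reaction energy shifts by -7.1 kcal/mol. For this class (61 counted steps), the median shift is -7.0 kcal/mol and eight of ten fall between -7.8 kcal/mol and -5.9 kcal/mol; this step is among those counted and lies inside that span. For a further step in this class, its reaction energy at B3LYP/def2-SVP less 7.0 kcal/mol stands for the one at B3LYP-D3(BJ)/def2-SVP, with a margin of 1.1 kcal/mol, that span's farthest reach from its median; the margin is on the shift between the two levels alone, not on how accurate either level is. On this step: -60.5 kcal/mol less 7.0 kcal/mol gives -67.5 kcal/mol, where B3LYP-D3(BJ)/def2-SVP gives -67.6 kcal/mol, a gap of 0.1 kcal/mol, inside the margin.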